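`CC(C)[C:3]1([N+:4](=[O:8])[O-:1])CCC[CH2:6]1`

The reactant is a saturated carbon ring of five atoms. One ring carbon, C3, carries an isopropyl group and a nitro group, and the nitro group is joined to it through N4. Its neighbour in the ring, C6, is a methylene carbon, and one of the two hydrogens on C6 is H6. The nitro group holds two oxygens: O1, drawn with the negative charge, and O8, drawn doubly bonded to the positively charged N4. The step as drawn is `CC(C)[C:3]1([N+:4](=[O:8])[O-:1])CCC[CH2:6]1>>CC(C)[C:3]1=[CH:6]CCC1.[N:4](=[O:8])[OH:1]`. As drawn, from left to right, this step is a five-centre loss of nitrous acid from a nitroalkane. Reading the two sides against each other, H6 moves from C6 to O1: H6-C6 breaks and H6-O1 forms. C3-N4 breaks in the same step, the nitrogen leaves with both its oxygens, and C6-C3 rises to a double bond. An alkene remains in the ring, `CC(C)C1=CCCC1`, beside `O=NO`.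

How high is the saddle point of this step? From which starting point is that height counted, and what becomes of the number when the level of theory or the medium changes?

Unless the sentence names something else, read every energy as electronic energy at ωB97M-V/def2-TZVP on geometries from B3LYP-D3(BJ)/def2-SVP in the gas phase and every barrier as measured from the reactant at its lowest located minimum. In the calculation, the step has a barrier that comes to 42.0 kcal/mol in electronic energy above the reactant at its lowest located minimum at ωB97M-V/def2-TZVP//B3LYP-D3(BJ)/def2-SVP in the gas phase.

The reactant is one molecule, and the zero of that count is one of its minima. The path to the saddle point starts from a minimum of its own. The same saddle point, taken from that starting point, has a barrier that comes to 41.9 kcal/mol in electronic energy above the minimum at the reactant end of the path at ωB97M-V/def2-TZVP//B3LYP-D3(BJ)/def2-SVP in the gas phase.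

Now the level of theory. One set of structures, the saddle point and the minima on both sides as optimised at B3LYP-D3(BJ)/def2-SVP, gives a barrier in electronic energy above the reactant at its lowest located minimum in the gas phase of 40.0 kcal/mol at B3LYP-D3(BJ)/def2-SVP, 36.9 kcal/mol at B3LYP-D3(BJ)/def2-TZVP, 43.2 kcal/mol at PBE0-D3(BJ)/def2-SVP, 39.9 kcal/mol at PBE0-D3(BJ)/def2-TZVP and 42.0 kcal/mol at ωB97M-V/def2-TZVP.

Each of these values can also be read against the level on which the geometries were optimised. A change of basis set alone comes first. Set against B3LYP-D3(BJ)/def2-SVP, B3LYP-D3(BJ)/def2-TZVP//B3LYP-D3(BJ)/def2-SVP lowers the barrier, counted from the reactant at its lowest located minimum, by 3.1 kcal/mol; both barriers are in electronic energy in the gas phase. A change of functional alone comes next. Set against B3LYP-D3(BJ)/def2-SVP, PBE0-D3(BJ)/def2-SVP//B3LYP-D3(BJ)/def2-SVP raises the barrier, counted from the reactant at its lowest located minimum, by 3.2 kcal/mol; both barriers are in electronic energy in the gas phase. Then both change at once. Set against B3LYP-D3(BJ)/def2-SVP, PBE0-D3(BJ)/def2-TZVP//B3LYP-D3(BJ)/def2-SVP moves the barrier, counted from the reactant at its lowest located minimum, by 0.1 kcal/mol: the two values count as about the same; both barriers are in electronic energy in the gas phase.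

Last comes the medium, with two continuum models for each of two solvents. One solvent comes first. At B3LYP-D3(BJ)/def2-SVP, in electronic energy, a conductor-like polarizable continuum model of acetonitrile in place of the gas phase moves the barrier, counted from the reactant at its lowest located minimum, by 0.8 kcal/mol: the two values count as about the same. At B3LYP-D3(BJ)/def2-SVP, in electronic energy, the SMD (solvation model based on density) continuum model of acetonitrile in place of the gas phase moves the barrier, counted from the reactant at its lowest located minimum, by 0.8 kcal/mol: the two values count as about the same. The other solvent comes next, in the same two models. At B3LYP-D3(BJ)/def2-SVP, in electronic energy, a conductor-like polarizable continuum model of toluene in place of the gas phase moves the barrier, counted from the reactant at its lowest located minimum, by 0.4 kcal/mol: the two values count as about the same. At B3LYP-D3(BJ)/def2-SVP, in electronic energy, the SMD (solvation model based on density) continuum model of toluene in place of the gas phase moves the barrier, counted from the reactant at its lowest located minimum, by 0.7 kcal/mol: the two values count as about the same.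

There remains the place where the step leads: the ring alkene and nitrous acid. The step has a 15.5 kcal/mol reaction energy in electronic energy between the minima at the two ends of the path at B3LYP-D3(BJ)/def2-SVP in the gas phase. The step shows a 12.8 kcal/mol reaction energy in electronic energy between the minima at the two ends of the path at ωB97M-V/def2-TZVP//B3LYP-D3(BJ)/def2-SVP in the gas phase.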